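Two molecules are drawn: a four-membered ring holding one nitrogen, with an exocyclic methylene group, an exocyclic imine and an amino group on the ring nitrogen, and ethylene. The whole change is `C=C1C[N:5](N)/[C:7]1=[N:2]\[H].[CH2:6]=[CH2:4]>>C=C(C[N:5](N)[CH2:4][CH3:6])[C:7]#[N:2]`. C6-H2 and C4-N5 form; N2-H2 and N5-C7 break, so the small ring opens and an ethyl group and a cyano group appear. Partner A is `[H]/[N:2]=[C:7]1/C(=C)C[N:5]1N`, which bears N2, N5, C7 and H2, and partner B is `[CH2:6]=[CH2:4]`, which bears C4 and C6. In the calculation at the reactant end of the path the two partners lie side by side in one complex.

The Wiberg bond orders (IAO basis, at B3LYP-D3(BJ)/def2-SVP) of the bonds that change, each at the reactant end of the path, at the transition state and at the product end: C6-H2 0.00, 0.32, 0.96; C4-N5 0.00, 0.67, 1.00; N2-H2 0.91, 0.57, 0.00; N5-C7 1.10, 0.78, 0.00; C7-N2 1.79, 2.01, 2.83; C4-C6 2.02, 1.26, 1.01.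

C4 is the ethylene carbon that ends up on the ring nitrogen N5, and C7 is the imine carbon of the ring; at the transition state C4-N5, which forms, has gone through 67% of its change in bond order, the most among the bonds that form or break, and N5-C7, which breaks, through 29%, the least. The reacting atoms close a ring of six atoms at the transition state, and both molecules have to bend into it: to reach its shape at the transition state partner A needs 29.4 kcal/mol of electronic energy and partner B 26.7 kcal/mol at B3LYP-D3(BJ)/def2-SVP in the gas phase: the larger part of the distortion is partner A's. Against that cost the calculation sets an electronic interaction energy of -11.9 kcal/mol between the two distorted partners at the transition state at B3LYP-D3(BJ)/def2-SVP in the gas phase.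

Again reactant end, transition state, product end of the path: the named atoms' IAO charges, at B3LYP-D3(BJ)/def2-SVP, in e: H2 0.22, 0.22, 0.13; N2 -0.51, -0.42, -0.23; C7 0.23, 0.19, 0.13; N5 -0.12, 0.02, -0.16; C4 -0.27, -0.14, -0.14; C6 -0.28, -0.55, -0.40.

C6 is the ethylene carbon that takes up H2 from the imine nitrogen and becomes the methyl end of the ethyl group; N5 carries the amino group and sits between the ring methylene and C7. For these two atoms, C6 is more negative at the transition state than at either end of the path: by 0.27 e than at the reactant end, by 0.15 e than at the product end; N5 is more positive at the transition state than at either end of the path: by 0.14 e than at the reactant end, by 0.18 e than at the product end. N5 and C4 are the two ends of the new carbon-nitrogen bond, and among the named atoms N5 and C4 have become more positive on the way to the transition state, by 0.14 e and 0.13 e, more than any other.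

Added up over the changing bonds that end at one atom, the Wiberg orders at the reactant end of the path, at the transition state and at the product end come to: C6 (C6-H2 and C4-C6): 2.02, 1.58, 1.97, lowest at the transition state; N5 (C4-N5 and N5-C7): 1.10, 1.45, 1.00, highest at the transition state; C4 (C4-N5 and C4-C6): 2.02, 1.93, 2.01, the same within 0.10 at all three. Lowest at the transition state, by 0.10 or more against both ends, in 95, neither lowest nor highest by that much in 5, highest in 0: that is how the sum of the orders of an atom's changing bonds stands in every 100 named atoms, in the steps computed for this set as this one was, that have two or more such bonds and are more negative at the transition state than at either end of the path; C6 is among the 95 with the lowest sum at the transition state.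

For ethylene and the imine ring brought through this six-atom arrangement, the computed result is a barrier of 49.7 kcal/mol in electronic energy above the separated molecules at ωB97M-V/def2-TZVP//B3LYP-D3(BJ)/def2-SVP in the gas phase.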